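`CC(=O)[C:9]#[N+:3][O-:7].C[C:5]#[C:6]Br`

What could be seen before any calculation? The forecaster could see the drawn structures, the bonds that change, the level and the medium, and it could see no number from the calculation.

The drawings show an acetyl group on C9, which is triple-bonded to N3, and N3 carries O7. The other molecule has a triple bond between C5 and C6, with a methyl group on C5 and bromine on C6. The step drawn here, read from left to right, is a 1,3-dipolar cycloaddition of a nitrile oxide to an alkyne. Partner A is `CC(=O)[C:9]#[N+:3][O-:7]`, which bears N3, O7 and C9, and partner B is `C[C:5]#[C:6]Br`, which bears C5 and C6. Two bonds form, C9-C6 and O7-C5. In the product C9 is still bonded to N3 and N3 to O7, so these three atoms stay linked in a row. The product is drawn with a five-membered ring.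

Where should the transition state lie on the way to that ring? The forecaster expected a strongly exothermic step. It reasoned that such a step would reach its transition state with the partners still far apart. The forecaster concluded that the transition state would be early.

How long should the forming bonds be at that point? The forecaster pictured both as long, with O7-C5 noticeably longer than C9-C6. It argued that the acetyl group would make C9 the more electrophilic end of the dipole. It reasoned that a carbon-carbon bond would gain more overlap at a given distance. The forecaster judged that the oxygen end would be the weaker partner in the frontier interaction.

How high should the barrier be? The forecaster thought that the acetyl group would help. It thought that bromine and methyl would add a small cost, and that the stabilization of the complex would have to be paid back. From these considerations it guessed a single figure for the barrier.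

Does a path connect the two ends? The computed structure between them is a saddle point with a single imaginary frequency of 409i cm-1. The path has a single stage.

What does the climb come to? Barriers are counted from the complex of the two partners; unless something else is named they are given in electronic energy, in the gas phase, at ωB97M-V/def2-TZVP//B3LYP-D3(BJ)/def2-SVP. The step has a barrier in electronic energy above the complex of the two partners at ωB97M-V/def2-TZVP//B3LYP-D3(BJ)/def2-SVP in the gas phase that comes to 21.1 kcal/mol. The blind forecast of 16.0 kcal/mol for the barrier in electronic energy above the complex of the two partners at ωB97M-V/def2-TZVP//B3LYP-D3(BJ)/def2-SVP in the gas phase came out 5.1 kcal/mol too low. The whole path carries a reaction energy of -84.8 kcal/mol in electronic energy between the minima at the two ends of the path at ωB97M-V/def2-TZVP//B3LYP-D3(BJ)/def2-SVP in the gas phase.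

How does the cost divide between the two partners? Here the electronic distortion energy of partner A at B3LYP-D3(BJ)/def2-SVP in the gas phase, 15.8 kcal/mol, is larger than that of partner B, 8.9 kcal/mol. The two bent structures meet with an electronic interaction energy of -12.8 kcal/mol between the two distorted partners at the transition state at B3LYP-D3(BJ)/def2-SVP in the gas phase. The 15.8 kcal/mol of electronic energy to distort partner A, the 8.9 kcal/mol of electronic energy to distort partner B and the electronic interaction energy of -12.8 kcal/mol between them add up to the barrier of 11.9 kcal/mol in electronic energy above the separated molecules at B3LYP-D3(BJ)/def2-SVP in the gas phase.

What does a surrounding medium do to the barrier? Going from the gas phase to the SMD (solvation model based on density) continuum model of acetonitrile at B3LYP-D3(BJ)/def2-SVP, in electronic energy, raises the barrier, counted from the separated molecules, by 1.8 kcal/mol. For the other solvent, going from the gas phase to the SMD (solvation model based on density) continuum model of toluene at B3LYP-D3(BJ)/def2-SVP, in electronic energy, raises the barrier, counted from the separated molecules, by 1.6 kcal/mol.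

How long are the forming bonds at the saddle point? The optimised structure has C9-C6 measuring 2.28 Å at the transition state. The forecast of 2.20 Å for C9-C6 came out 0.08 Å too short, which counts as a hit. The oxygen side shows O7-C5 measuring 2.40 Å. The forecast of 2.45 Å for O7-C5 came out 0.05 Å too long, which counts as a hit. For scale, the path ends with C9-C6 measuring 1.43 Å at the product end of the path and O7-C5 measuring 1.35 Å.

How much charge passes between the partners, and in which direction? Bond orders are Wiberg bond orders in the IAO basis and charges are IAO charges, at B3LYP-D3(BJ)/def2-SVP. The frontier orbitals in question are the HOMO of partner B at -6.9 eV at B3LYP-D3(BJ)/def2-SVP and the LUMO of partner A at -2.3 eV at B3LYP-D3(BJ)/def2-SVP. Of the two possible pairings, the gap from the HOMO of partner B to the LUMO of partner A at B3LYP-D3(BJ)/def2-SVP, 4.6 eV, is smaller than the gap from the HOMO of partner A to the LUMO of partner B at B3LYP-D3(BJ)/def2-SVP, 7.9 eV. At the saddle point partner A has taken up 0.03 e of charge at the transition state, and partner B has given up 0.03 e of charge at the transition state.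

How far along are the bonds at this point? The computed structure has a C9-C6 bond order of 0.25 at the transition state and an O7-C5 bond order of 0.16. Inside the partners stand an N3-O7 bond order of 1.47, a C9-N3 bond order of 2.07 and a C6-C5 bond order of 2.52. C9-C6 has covered 21% of the way to its product bond order, and O7-C5 has covered 14% of the way to its product bond order. On average the two forming bonds stand at 18% of their change in bond order. The same structure has a synchronicity of 0.82 at the transition state. The blind forecast that the transition state would be early holds: the transition state is early.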